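`CC(=O)[CH2:2][C@@H:9](C(F)(F)F)[O:7][C:8](C)=[O:3]>>CC(=O)/[CH:2]=[CH:9]\C(F)(F)F.C[C:8](=[O:7])[OH:3]`

`CC(=O)[CH2:2][C@H:9](c1ccccc1)[O:7][C:8](C)=[O:3]>>CC(=O)/[CH:2]=[CH:9]\c1ccccc1.C[C:8](=[O:7])[OH:3]`

Read from left to right, both reactions drawn here are of one class: each is an ester pyrolysis (syn elimination of an acid from a carboxylic or carbonic ester).

Same in both: a methyl ketone whose methylene carbon, C2, is bonded to C9, and C9 carries an acetate ester through O7. In that ester, C8 is the carbonyl carbon, O7 its single-bonded oxygen and O3 its double-bonded oxygen. H2 is one of the two hydrogens on C2. Bond changes are identical for the two reactions: H2-O3 forms, H2-C2 breaks and C9-O7 breaks. C2-C9 rises to a double bond, O7-C8 rises to a double bond, and C8-O3 drops to a single bond. The reacting atoms H2, C2, C9, O7, C8 and O3 form a ring of six atoms at the transition state. The acetyl group on C2 keeps all its drawn bonds, and so does the methyl group on C8.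

The one change is the group on C9: a trifluoromethyl group in the trifluoromethyl member, a phenyl group in the phenyl member. So the varied group sits directly on a reacting atom, the carbon that loses O7. Its own bond to C9 is drawn single on both sides.

Each reaction gives two molecules. One is acetic acid, with the former H2 now on O3. The other is an unsaturated ketone that still has the varied group on C9.

Both levels use one set of geometries, optimised at B3LYP-D3(BJ)/def2-SVP; the numbers compared are electronic energies in the gas phase; a gap is called only where it is larger than 1.0 kcal/mol; the zero of both barriers is the reactant at its lowest located minimum.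

At M06-2X/def2-TZVP one finds a barrier of 50.3 kcal/mol for the trifluoromethyl member and of 49.5 kcal/mol for the phenyl member; the gap, 0.8 kcal/mol, is too close to call.

At ωB97M-V/def2-TZVP the calculation gives 49.5 kcal/mol for the trifluoromethyl member and 47.1 kcal/mol for the phenyl member; the phenyl member's is the lower by 2.4 kcal/mol.

The change from M06-2X/def2-TZVP to ωB97M-V/def2-TZVP moves the trifluoromethyl member's barrier by -0.8 kcal/mol and the phenyl member's by -2.4 kcal/mol; with its sign, as the phenyl member's barrier less the trifluoromethyl member's, the gap reads -0.8 kcal/mol and then -2.4 kcal/mol: a move of 1.6 kcal/mol.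

Over 192 counted pairs, made of 211 reactions of this class, a gap moves by 0.3 kcal/mol in the median where a barrier moves by 2.5 kcal/mol (sizes alone), and by 0.9 kcal/mol or less in eight pairs of ten; of the 129 pairs whose gap is called at M06-2X/def2-TZVP, the order at ωB97M-V/def2-TZVP is the same in 126, the reverse in none and too close to call in 3; the count takes in this pair too.

Where a further pair of the class comes in, the gap at ωB97M-V/def2-TZVP is estimated as the gap at M06-2X/def2-TZVP, plus or minus 0.9 kcal/mol in eight cases of ten; a single barrier is another matter: its median move, 2.5 kcal/mol, is at least twice the gap's, 0.3 kcal/mol; none of these numbers says how accurate either level is.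

With 1.6 kcal/mol, the move of this pair's gap lies beyond the allowance of 0.9 kcal/mol; at M06-2X/def2-TZVP the two are too close to call; at ωB97M-V/def2-TZVP the phenyl member has the lower barrier.

How often such an estimate holds was counted on some computed cases of the class; for further cases it may hold less often.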